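`CC(C)[C@@:9](CC#N)([C:8](=[O:7])[O-:2])[N+:4](=O)[O-:3]`

Let us start with the bonds. We have one bond to break, C8-C9, and no new bond to make. Let us write the step on the board: `CC(C)[C@@:9](CC#N)([C:8](=[O:7])[O-:2])[N+:4](=O)[O-:3]>>CC(C)[C:9](CC#N)=[N+:4]([O-])[O-:3].[C:8](=[O:7])=[O:2]`. The step drawn here, read from left to right, is a loss of carbon dioxide from a nitroacetate anion.

Take the left side atom by atom. C9 carries four groups and no hydrogen: an isopropyl group, a cyanomethyl group, the carboxylate carbon C8 and the nitro nitrogen N4. C8 holds O7 by a double bond and O2 by a single bond, and the minus sign stands on O2. N4 carries a plus sign, with O3 drawn with a minus sign and the other oxygen drawn with a double bond.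

Now the right side. C8 stands apart, with double bonds to O2 and O7. In that drawing O2-C8 rises to a double bond. C9 keeps its isopropyl and cyanomethyl groups, and C9-N4 rises to a double bond. N4 keeps its plus sign, its double bond to oxygen drops to a single bond, and both of its oxygens carry a minus sign. The cyano group is drawn alike on both sides.

We can now follow all of this along the path in the calculation, and we need its terms on the board. The setting, unless another is named: electronic energy, B3LYP-D3(BJ)/ma-def2-SVP (with p functions on hydrogen), a conductor-like polarizable continuum model of water, with a barrier measured from the minimum at the reactant end of the path; the geometries were optimised in that medium too. The bond orders are of Wiberg's kind, in the IAO basis.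

We watch C8-C9 along the stretch in which the bonds change. At what point does it reach half of its change? C8-C9 reaches half of its change at 47% of the stretch of the path in which the bonds change. Where does the transition state lie? The transition state comes at 66% of that stretch. And how far has the bond change come there? Judged by how far the bond change has come at the transition state, 73% (under 40% early, over 60% late), the transition state is late; the per cent of the stretch says where it lies on the way, which is another measure. The path runs in one stage.

We stop at that saddle point and look at C8-C9. 66% of the way along the stretch of the path in which the bonds change, the electronic energy at B3LYP-D3(BJ)/ma-def2-SVP (with p functions on hydrogen) in a conductor-like polarizable continuum model of water lies 10.5 kcal/mol above the minimum at the reactant end of the path; C8-C9 measures 2.28 Å (bond order 0.23). We need the climb on the board as well. How high is the barrier? The calculation gives a barrier of 10.5 kcal/mol above the minimum at the reactant end of the path, in electronic energy at B3LYP-D3(BJ)/ma-def2-SVP (with p functions on hydrogen) in a conductor-like polarizable continuum model of water. Beside it stands a barrier of 14.5 kcal/mol above the minimum at the reactant end of the path, in electronic energy at ωB97M-V/def2-TZVP//B3LYP-D3(BJ)/ma-def2-SVP (with p functions on hydrogen) in a conductor-like polarizable continuum model of water.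

Our attention stays on C8, with O2 and O7 beside it. What remains of C8-C9 towards the end of the stretch? 99% of the way along the stretch of the path in which the bonds change, the electronic energy at B3LYP-D3(BJ)/ma-def2-SVP (with p functions on hydrogen) in a conductor-like polarizable continuum model of water lies 8.4 kcal/mol above the minimum at the reactant end of the path; C8-C9 measures 2.62 Å (bond order 0.05). From the point at 99% of that stretch the energy has 2.6 kcal/mol yet to fall to the minimum at the product end of the path. The step comes with a reaction energy of 5.8 kcal/mol between the minima at the two ends of the path, in electronic energy at B3LYP-D3(BJ)/ma-def2-SVP (with p functions on hydrogen) in a conductor-like polarizable continuum model of water.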